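What can be read off the drawings comes first. The alkyne `C[C:1]#[C:7]Br` is common to both reactions: C1 bears a methyl group and C7 bears bromine. The azide is `[N-:4]=[N+:2]=[N:8]c1ccc(F)cc1` in the 4-fluorophenyl member and `CC(C)(C)[N:8]=[N+:2]=[N-:4]` in the tert-butyl member. The group that varies stands on N8. N8 is itself a reacting atom: N8-C1 forms, N4-C7 forms, and the ring closes with N2 between N8 and N4. In either product the methyl group on C1 and the group on N8 stand on neighbouring ring atoms.

What should a change at N8 do to the barrier? The forecaster expected the 4-fluorophenyl ring to conjugate with the azide and to bring its frontier orbitals closer to those of the alkyne. It reasoned that a tert-butyl group would act only as an inductive donor and would leave a wider orbital gap. The forecaster also reasoned that the methyls of the tert-butyl group would press on the approaching alkyne, while a flat ring should twist out of the way. The forecaster concluded that the 4-fluorophenyl member would have the lower barrier, and it judged how wide the gap should be.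

What follows is electronic energy at ωB97M-V/def2-TZVP on geometries from B3LYP-D3(BJ)/def2-SVP in the gas phase wherever nothing else is named, with each barrier counted from the separated molecules. On the direction of the effect: the blind forecast that the 4-fluorophenyl member would have the lower barrier holds: the barrier in electronic energy above the separated molecules at ωB97M-V/def2-TZVP//B3LYP-D3(BJ)/def2-SVP in the gas phase for the tert-butyl member, 22.8 kcal/mol, is higher than that for the 4-fluorophenyl member, 21.3 kcal/mol. The blind forecast of 3.0 kcal/mol for the gap by which the 4-fluorophenyl member would lie below the other, both barriers taken in electronic energy above the separated molecules at ωB97M-V/def2-TZVP//B3LYP-D3(BJ)/def2-SVP in the gas phase, came out 1.5 kcal/mol too large, which counts as a hit. From one member to the other, the barrier in electronic energy above the separated molecules at ωB97M-V/def2-TZVP//B3LYP-D3(BJ)/def2-SVP in the gas phase of the 4-fluorophenyl member lies 1.5 kcal/mol below that of the tert-butyl member.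

What are the reacting bonds doing at each saddle point? That needs a measure, and bond orders are Wiberg bond orders in the IAO basis, at B3LYP-D3(BJ)/def2-SVP. The bonds to ask about are N8-C1, on the atom that carries the changed group, and its partner N4-C7. N4-C7 and N8-C1 are about equally far along at the transition state of the 4-fluorophenyl member, and at the transition state of the tert-butyl member, N4-C7 and N8-C1 are about equally far along.

Does the group on N8 change how far each new bond has come, or how evenly the two share the work? Across the pair, the two members are about the same in the mean share of their change in bond order that the two forming bonds have made, the share of its change in bond order that N8-C1 has made, the share of its change in bond order that N4-C7 has made and the synchronicity, all at the transition state.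

Where on the path does the saddle point stand in each member? The transition state is early in both members.

And where does the step end, once the ring has closed? The reaction energy in electronic energy between the separate, relaxed molecules of the two sides at ωB97M-V/def2-TZVP//B3LYP-D3(BJ)/def2-SVP in the gas phase for the tert-butyl member, -74.9 kcal/mol, and that for the 4-fluorophenyl member, -74.7 kcal/mol, are about the same.

One more question remains: does the gap between the two barriers depend on the method used for the energy? The barrier in electronic energy above the separated molecules at B3LYP-D3(BJ)/def2-SVP in the gas phase for the tert-butyl member, 17.6 kcal/mol, is higher than that for the 4-fluorophenyl member, 16.1 kcal/mol.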